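`C[C:2]#[CH:7].Clc1cccc([S:8][OH:1])c1`

The bonds to be made are C7-H1 and C2-S8, and the bond to be broken is O1-H1, in the reaction `C[C:2]#[CH:7].Clc1cccc([S:8][OH:1])c1>>C[C:2](=[CH2:7])[S@:8](c1cccc(Cl)c1)=[O:1]`. The step drawn here, read from left to right, is a syn addition of a sulfenic acid to an alkyne over five centres, giving the vinyl sulfoxide. The alkyne is propyne, `[CH:7]#[C:2]C`: C2 and C7 share the triple bond, C2 carries the methyl group, and C7 is the terminal carbon with its one hydrogen. The other molecule, `[OH:1][S:8]c1cccc(Cl)c1`, is the sulfenic acid. Its S8 is bonded to a benzene ring and to O1, and O1 bears H1, the hydrogen that is transferred. The benzene ring carries a chlorine atom meta to the ring carbon attached to S8. In the step, H1 passes from O1 to C7, and S8 bonds to C2. The product is `[CH2:7]=[C:2](C)[S@@:8](=[O:1])c1cccc(Cl)c1`. In it, C7-C2 is a double bond, C7 bears two hydrogens, the former H1 and the one it had from the start, and C2 bears the methyl group and S8. The sulfur has two neighbours in the sulfenic acid and three in the product: the benzene ring, C2 and O1, with O1 drawn doubly bonded. S8 is drawn as a stereocentre.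

In the steps of this class two molecules meet at the saddle point; either barrier is a height above the separated molecules; energies, harmonic frequencies and geometries are from B3LYP-D3(BJ)/def2-SVP, each gas ideal, 1 atm, 298.15 K. The Gibbs free energy of activation is the electronic barrier plus the changes in zero-point energy and thermal enthalpy, plus the entropy term, which is minus the temperature times the change in entropy. This step shows 7.2 kcal/mol as electronic barrier and 17.0 kcal/mol in free energy, hence a correction of +9.8 kcal/mol. At the saddle point the two partners travel and tumble as one body; the free motion that is lost shows in the entropy term, +12.2 kcal/mol by itself. The median of the corrections over 338 counted steps of this class is +10.7 kcal/mol; between +9.4 kcal/mol and +12.2 kcal/mol lie four of five; the step told here lies inside that range. On a further step of the class add 10.7 kcal/mol to the electronic barrier and keep a margin of 1.5 kcal/mol: that held in at least four of five counted steps. On this step the rule predicts 17.9 kcal/mol, the calculation finds 17.0 kcal/mol, 0.9 kcal/mol away, inside the margin.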